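`Fc1c(F)c(F)c([C:1]#[N+:4][S-:9])c(F)c1F.C[C:8]#[C:5]CO>>C[c:8]1[s:9][n:4][c:1](-c2c(F)c(F)c(F)c(F)c2F)[c:5]1CO`

`Fc1ccccc1[C:1]#[N+:4][S-:9].C[C:8]#[C:5]CO>>C[c:8]1[s:9][n:4][c:1](-c2ccccc2F)[c:5]1CO`

Each of the two reactions drawn here, read from left to right, is a 1,3-dipolar cycloaddition of a nitrile sulfide to an alkyne.

Both reactions use the same alkyne, whose triple bond joins C8, bearing a methyl group, to C5, bearing a hydroxymethyl group. In the pentafluorophenyl member and the 2-fluorophenyl member alike, the other molecule is a nitrile sulfide with the unbranched chain C1, N4, S9: C1 is triple-bonded to N4, N4 carries a formal positive charge and S9 a formal negative charge. Two bonds form in each reaction: C1-C5 joins the nitrile carbon to one alkyne carbon, and S9-C8 joins the sulfur to the other. No bond is drawn as breaking. C1-N4 and C5-C8, each drawn triple in the reactants, stand as bonds of the new ring. Each product is an isothiazole, with a five-membered ring. Its ring atoms run S9, N4, C1, C5, C8, closing through the bond from C8 to S9, and the methyl and hydroxymethyl groups stay on C8 and C5. The one group that is changed is the aryl ring on C1, an atom that gains a bond. In the pentafluorophenyl member, fluorine stands on all five ring carbons of that group that are not bonded to C1. In the 2-fluorophenyl member, one fluorine stands on a ring carbon next to the carbon bonded to C1, and the other four ring carbons carry hydrogen. The aryl ring stays on C1 in each product.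

One set of geometries, from B3LYP-D3(BJ)/def2-SVP, serves both levels; no lower barrier is named where the two lie within 1.0 kcal/mol; electronic energy and the gas phase hold for every barrier here; a barrier means, for both members, the height above the separated molecules.

The barriers at M06-2X/def2-TZVP are 11.7 kcal/mol for the pentafluorophenyl member and 14.5 kcal/mol for the 2-fluorophenyl member, a gap of 2.8 kcal/mol with the pentafluorophenyl member as the lower.

The pentafluorophenyl member comes to a barrier of 9.2 kcal/mol at ωB97M-V/def2-TZVP, the 2-fluorophenyl member to one of 12.2 kcal/mol; the gap is 3.0 kcal/mol, and the lower barrier is the pentafluorophenyl member's.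

Set against M06-2X/def2-TZVP, ωB97M-V/def2-TZVP moves the pentafluorophenyl member's barrier by -2.5 kcal/mol and the 2-fluorophenyl member's by -2.3 kcal/mol; the gap, the 2-fluorophenyl member's barrier less the pentafluorophenyl member's, goes from +2.8 kcal/mol to +3.0 kcal/mol: a move of 0.2 kcal/mol.

Across 363 counted pairs of 281 reactions in this class, a single barrier moves by a median of 1.9 kcal/mol, the gap of a pair by a median of 0.1 kcal/mol, signs left aside; eight of ten gaps keep within 0.4 kcal/mol; 131 of the pairs have a gap that is called at M06-2X/def2-TZVP: at ωB97M-V/def2-TZVP the order is kept in 108 of these, turned round in none and too close to call in 23; this pair is among those counted.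

When a further pair of the class is taken up, what the gap is at M06-2X/def2-TZVP serves as the estimate at ωB97M-V/def2-TZVP, and 0.4 kcal/mol is what eight of ten keep within; a barrier by itself moves by 1.9 kcal/mol in the median, at least twice as far as a gap (0.1 kcal/mol); the 0.4 kcal/mol comes from the spread of the gaps' moves and holds nothing of the error of either level.

This pair's own move of the gap, 0.2 kcal/mol, lies within the 0.4 kcal/mol of eight in ten; the pentafluorophenyl member has the lower barrier at M06-2X/def2-TZVP and at ωB97M-V/def2-TZVP alike: the order holds.

How often such an estimate holds was counted on some computed cases of the class; for further cases it may hold less often.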